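`CC1=C[N@H+:2]([CH2:6]C)[C-:3]=C1`

Student: How long does this ethyl shift take, going by its computed barrier?

Tutor: Begin with the ring of three atoms in which the bonds change: N2, C3 and C6. In `CC1=C[N@H+:2]([CH2:6]C)[C-:3]=C1` the nitrogen N2 carries a hydrogen, a positive formal charge and the ethyl group, bound through its methylene carbon C6. Its neighbour in the five-membered ring, C3, carries the negative formal charge. In `Cc1c[c:3]([CH2:6]C)[nH:2]c1` the ethyl group stands on C3, and neither atom is charged. Two things must happen to get there. C6-N2 breaks. C6-C3 forms.

How high is the saddle point between the two minima, and what does that height come to in time? For the energies, the level is ωB97M-V/def2-TZVP//B3LYP-D3(BJ)/def2-SVP in the gas phase and the energies are given in free energy (low modes after Grimme, 1 M), unless something else is named; a barrier is counted from the minimum at the reactant end of the path. The shift of the ethyl group has a barrier in free energy (low modes after Grimme, 1 M) above the minimum at the reactant end of the path at ωB97M-V/def2-TZVP//B3LYP-D3(BJ)/def2-SVP in the gas phase that comes to 28.5 kcal/mol.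

Now the two quantities. A rate constant here is what transition state theory gives for such a barrier at one temperature, for the gas phase. A half-life is the time after which one of every two starting molecules is still left at that rate constant.

From the theory comes an Eyring rate constant of 8.4 x 10^-9 s-1 at 298.15 K (25 °C), from the free energy (low modes after Grimme, 1 M) barrier carried to that temperature, and with it a half-life of 2.6 y at 298.15 K (25 °C), from the free energy (low modes after Grimme, 1 M) barrier carried to that temperature. That is a time counted in years. Next the calculation gives an Eyring rate constant of 1.7 x 10^-5 s-1 at 353 K (80 °C), from the free energy (low modes after Grimme, 1 M) barrier carried to that temperature, which yields a half-life of 11.2 h at 353 K (80 °C), from the free energy (low modes after Grimme, 1 M) barrier carried to that temperature. That is a time counted in hours. Then comes an Eyring rate constant of 1.2 x 10^-3 s-1 at 393 K (120 °C), from the free energy (low modes after Grimme, 1 M) barrier carried to that temperature, that is a half-life of 9.8 min at 393 K (120 °C), from the free energy (low modes after Grimme, 1 M) barrier carried to that temperature. That is a time counted in minutes. Between these last two lies a temperature of 102 °C at which the half-life comes to one hour.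

Read all these times with one caution. None of these times is sharper than the barrier behind it, and a barrier at this level may be off by 3 to 5 kcal/mol, which at room temperature is a factor of about 160 to 4,600 in rate.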